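Let us put on the board what the forecaster could see, and what not. It could see the two reactants, `C[CH2:2][C:9](=O)CN` and `[CH2:4]=[CH2:3]`, and the single product, `C[CH2:2][CH2:4][CH2:3][C:9](=O)CN`. It was told which bonds change, and it saw no number of the calculation.

We read the structures ourselves before anything else. In the reactant C2 is a methylene carbon bonded to the carbonyl carbon C9, and C9 carries an aminomethyl group on its other side. In the product the two ethene carbons stand between them. So C3-C9 forms, C4-C2 forms, and C2-C9 breaks. In the drawn structures C3-C4 drops to a single bond. The reacting atoms C2, C9, C3 and C4 make a ring of four atoms at the transition state.

Now the forecast. The forecaster reasoned that a four-membered arrangement of these carbons has no favourable orbital match. It reasoned that no metal and no polar activation would help. The barrier should therefore be very high, in its view close to the cost of almost breaking the bond between the ethyl carbon and the carbonyl carbon. The forecaster thought that the driving force of trading a pi bond for a sigma bond would help little. Some relief was expected from the carbonyl group. The forecaster argued that an acyl fragment is a reasonably stabilised migrating group whose pi system could take up density from the ethene carbon. It also thought that the bond next to the carbonyl group would be weaker than an ordinary alkyl-alkyl bond. The aminomethyl group was expected to matter little. The barrier should then lie slightly under that of a pure alkane insertion.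

On geometry, the forecaster judged the planar acyl carbon to be the more accessible and more electrophilic centre. The new bond to it should be substantially formed, though beyond a normal single bond. The breaking bond was expected to be strongly stretched. The forecaster weighed the bond changes it pictured against a moderate driving force and concluded that the transition state would be central.

The saddle point and the energies are the RGD1 data set's: electronic energies at B3LYP-D3/TZVP in the gas phase, each side as the set optimised it, each molecule on its own. The set assigned the saddle point to this reaction with a trained classifier and reports no path followed from it at a DFT level. Bond orders (Wiberg, IAO basis) and IAO charges are ours, at B3LYP-D3(BJ)/def2-SVP on the set's geometries.

We take the geometry of the four-atom ring before the energies. The optimised saddle point has C3-C9 measuring 1.70 Å at the transition state. For this new bond to the carbonyl carbon, the forecast of 1.90 Å for C3-C9 came out 0.20 Å too long. Next to it in the ring we find C2-C9 measuring 1.93 Å. The forecast of 2.20 Å for C2-C9 came out 0.27 Å too long. The other new bond closes the ring, with C4-C2 measuring 2.31 Å.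

How far has each bond come in bond order? Bond by bond: C3-C9 stands at 67% of its change in bond order, C2-C9 stands at 45% of its change in bond order, and C4-C2 stands at 27% of its change in bond order. The ethene bond appears as C3-C4 with a bond order of 1.23. On average the three forming and breaking bonds stand at 46% of their change in bond order. On where that places the saddle point, the blind forecast that the transition state would be central holds: the transition state is central.

Now the energies. Between the two sides the calculation gives a reaction energy that comes to -23.5 kcal/mol. For the way back there is a reverse barrier above the product that comes to 94.3 kcal/mol. In the forward direction we write down a 70.8 kcal/mol barrier above the separate reactants. Against that figure, the blind forecast of 97.0 kcal/mol for the barrier came out 26.2 kcal/mol too high.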